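`C/[C:1]([CH:5]=[C:9]=O)=[CH:7]\O>>C[C:1]12[C:9](=O)[CH:5]1[CH:7]2O` Which of the two new carbon-carbon bonds has come furthest at the transition state: the one from the ketene carbonyl carbon to the methyl-bearing alkene carbon, or the one from the ketene's other carbon to the hydroxyl-bearing alkene carbon? The reactant `C/[C:1]([CH:5]=[C:9]=O)=[CH:7]\O` is an open chain in which a ketene group and an enol double bond are joined through a single bond. The product `C[C:1]12[C:9](=O)[CH:5]1[CH:7]2O` is a bicyclic ketone of two fused three-membered rings with a methyl group, a carbonyl group and a hydroxyl group. Two bonds form, C1-C9 and C7-C5.

Bond by bond, the Wiberg order (IAO basis, at B3LYP-D3(BJ)/def2-SVP) at the reactant end of the path, then at the transition state, then at the product end: C1-C9 0.03, 0.69, 1.04; C7-C5 0.02, 0.37, 0.97; C1-C7 1.74, 1.26, 0.94; C1-C5 1.03, 0.76, 0.65; C5-C9 1.68, 1.42, 1.05. C1-C9 joins the methyl-bearing carbon to the carbonyl carbon of the ketene, C7-C5 joins the hydroxyl-bearing carbon to the ketene carbon that holds a hydrogen, and in the calculation at the transition state C1-C9, which forms, has gone through 65% of its change in bond order, the most among the bonds that form or break, and C7-C5, which forms, through 37%, the least. Over the bonds that form or break (C1-C9 and C7-C5), and not over those that only change their order, the synchronicity at the transition state comes to 0.72; at 1 all of them would have gone through the same share of their change in bond order. C1-C9 and C7-C5 make up 51% and 49% of the stretching of the two forming bonds in the transition state's imaginary mode (362i cm-1): about even shares.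

In e, and once more in the order reactant end of the path, transition state, product end, the labelled atoms bear these IAO charges, at B3LYP-D3(BJ)/def2-SVP: C1 -0.06, -0.07, -0.02; C7 0.05, 0.17, 0.11; C5 -0.35, -0.32, -0.20; C9 0.42, 0.35, 0.35. C7 is the alkene carbon that holds the hydroxyl group, with C1 as its neighbour in the chain, and the largest shift toward positive charge among the labelled atoms on the way to the transition state is C7's: 0.12 e. The Wiberg orders of an atom's own changing bonds, summed at the reactant end of the path, then at the transition state, then at the product end: C7 (C7-C5 and C1-C7): 1.76, 1.63, 1.91, with its lowest value at the transition state. For the closure of the two rings at C1-C9 and C7-C5 the calculation gives a barrier in electronic energy above the minimum at the reactant end of the path at ωB97M-V/def2-TZVP//B3LYP-D3(BJ)/def2-SVP in the gas phase that comes to 51.2 kcal/mol.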